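`CS[C:9]1=[C:6](C)[C@:8]2(F)[C:5](=O)[O:11][C@H:7]1[CH:3]=[CH:10]2`

I start at the two bridgeheads. C8 carries a fluorine and is bonded to the carbonyl carbon C5. C7 carries one hydrogen and is bonded to the bridge oxygen O11. Next to C8 stands C6 with its methyl group. Next to C7 stands C9 with its methylthio group. The carbon ring of the reactant has six atoms. C5 and O11 form the bridge across it. In that ring C6-C9 and C3-C10 are drawn double.

I write the step down: `CS[C:9]1=[C:6](C)[C@:8]2(F)[C:5](=O)[O:11][C@H:7]1[CH:3]=[CH:10]2>>O=[C:5]=[O:11].CS[c:9]1[cH:7][cH:3][cH:10][c:8](F)[c:6]1C`.

As drawn, from left to right, this step is a retro-Diels-Alder loss of carbon dioxide from the bicyclic adduct of a 2-pyrone and an alkyne.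

So C8-C5 breaks and C7-O11 breaks, and C5 leaves with O11.

The forecaster expected a strongly negative reaction energy because the carbon ring would gain delocalized stabilization and a very stable small molecule would leave. It reasoned that the bent ester locked in the bicyclic framework would add to that driving force. The forecaster expected a barrier beneath that of a plain hydrocarbon case because the saddle point would already share in the delocalization of the ring. It thought that fluorine on C8 should weaken C8-C5 somewhat. It thought that the sulfur and methyl groups would help slightly by donating into the ring.

Now I need numbers, and I fix the convention first. Energies are given in electronic energy at ωB97M-V/def2-TZVP//B3LYP-D3(BJ)/def2-SVP in the gas phase, unless something else is named, and a barrier is counted from the reactant at its lowest located minimum.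

I take the bare climb to the saddle point: the calculation gives a 19.5 kcal/mol barrier in electronic energy above the reactant at its lowest located minimum at ωB97M-V/def2-TZVP//B3LYP-D3(BJ)/def2-SVP in the gas phase. The blind forecast of 26.0 kcal/mol for the barrier in electronic energy above the reactant at its lowest located minimum at ωB97M-V/def2-TZVP//B3LYP-D3(BJ)/def2-SVP in the gas phase came out 6.5 kcal/mol too high.

Now I walk through the kinds of energy for this same saddle point. Zero-point energy comes first, and I write down a 17.7 kcal/mol barrier in electronic energy with zero-point energy above the reactant at its lowest located minimum at ωB97M-V/def2-TZVP//B3LYP-D3(BJ)/def2-SVP in the gas phase. The enthalpy of activation is the difference in heat content between the saddle point and the reactant at constant pressure, with vibrational energy included. For this kind I note a 17.8 kcal/mol barrier in enthalpy above the reactant at its lowest located minimum at ωB97M-V/def2-TZVP//B3LYP-D3(BJ)/def2-SVP in the gas phase. Then I go to free energy and take a 17.5 kcal/mol barrier in free energy (harmonic, 1 atm) above the reactant at its lowest located minimum at ωB97M-V/def2-TZVP//B3LYP-D3(BJ)/def2-SVP in the gas phase. With the low modes treated separately, I get a 17.6 kcal/mol barrier in free energy (low modes after Grimme, 1 atm) above the reactant at its lowest located minimum at ωB97M-V/def2-TZVP//B3LYP-D3(BJ)/def2-SVP in the gas phase. The standard state comes last, and here I have a 17.5 kcal/mol barrier in free energy (harmonic, 1 M) above the reactant at its lowest located minimum at ωB97M-V/def2-TZVP//B3LYP-D3(BJ)/def2-SVP in the gas phase beside a 17.6 kcal/mol barrier in free energy (low modes after Grimme, 1 M) above the reactant at its lowest located minimum at ωB97M-V/def2-TZVP//B3LYP-D3(BJ)/def2-SVP in the gas phase.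

One question remains: where does the count start? The other starting point yields an 18.5 kcal/mol barrier in electronic energy above the minimum at the reactant end of the path at ωB97M-V/def2-TZVP//B3LYP-D3(BJ)/def2-SVP in the gas phase.

Now I go to where the step leads.

The path ends with a -50.0 kcal/mol reaction energy in electronic energy between the minima at the two ends of the path at ωB97M-V/def2-TZVP//B3LYP-D3(BJ)/def2-SVP in the gas phase.

The geometry method gives a -56.1 kcal/mol reaction energy in electronic energy between the minima at the two ends of the path at B3LYP-D3(BJ)/def2-SVP in the gas phase.

The products come to a -44.4 kcal/mol reaction energy in electronic energy between the separate, relaxed molecules of the two sides at ωB97M-V/def2-TZVP//B3LYP-D3(BJ)/def2-SVP in the gas phase.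

The blind forecast of -40.0 kcal/mol for the reaction energy in electronic energy between the separate, relaxed molecules of the two sides at ωB97M-V/def2-TZVP//B3LYP-D3(BJ)/def2-SVP in the gas phase came out 4.4 kcal/mol too high.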